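The bonds to be made and broken carry their atom labels in the reaction as drawn: `COC(=O)[CH:8]=[N+:4]=[N-:7].C[C:2](C)=[S:6]>>COC(=O)[C@@H:8]1[N:4]=[N:7][C:2](C)(C)[S:6]1`. The step drawn here, read from left to right, is a 1,3-dipolar cycloaddition of a diazo compound to a thiocarbonyl group. C8-S6 and N7-C2 are the two new bonds on the product side; each joins an atom of one reactant to an atom of the other. C8-N4 drops to a single bond, and S6-C2 drops to a single bond. No bond of the left side is lost outright. On that side stands methyl diazoacetate, `COC(=O)[CH:8]=[N+:4]=[N-:7]`: C8 bears one hydrogen and the methyl ester group and is doubly bonded to N4, which has the formal positive charge, while the terminal N7 has the formal negative charge. Its partner is thioacetone, `C[C:2](C)=[S:6]`, in which C2 bears two methyl groups and is doubly bonded to S6. The product side holds one molecule, `COC(=O)[C@@H:8]1[N:4]=[N:7][C:2](C)(C)[S:6]1`, a ring of five atoms running C8, N4, N7, C2, S6, with a double bond between N4 and N7 and no formal charges. In this ring C8 bears its hydrogen and the ester group and is a stereocentre, drawn with one configuration, and C2 bears its two methyl groups. One set of geometries, optimised at B3LYP-D3(BJ)/def2-SVP, serves both levels; the comparison is of electronic energies in the gas phase; reaction energies are differences between the separate, relaxed molecules of the two sides. For this step the calculation gives a reaction energy of -15.4 kcal/mol at B3LYP/def2-SVP and of -23.5 kcal/mol at B3LYP-D3(BJ)/def2-SVP: a shift of -8.1 kcal/mol. In this class, with 71 steps counted, the same change of level shifts the reaction energy by -8.1 kcal/mol in the median, by -9.5 kcal/mol to -6.2 kcal/mol in eight of ten; this step, one of those counted, lies inside that span. For a further step in this class, its reaction energy at B3LYP/def2-SVP less 8.1 kcal/mol stands for the one at B3LYP-D3(BJ)/def2-SVP, with a margin of 1.9 kcal/mol, that span's farthest reach from its median; the margin is on the shift between the two levels alone, not on how accurate either level is. On this step -15.4 kcal/mol less 8.1 kcal/mol gives -23.5 kcal/mol, which is the value computed at B3LYP-D3(BJ)/def2-SVP to the tenth.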